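Bonds to make and break in `C=[C:5](/[CH:9]=[N:8]/N)[CH2:6][CH3:2]>>[CH2:2]=[CH2:6].C=[C:5]=[CH:9][NH:8]N`: N8-H2 forms, while C2-H2 and C6-C5 break. A class means here the same pattern of bonds that form, break or change their order, between the same elements; its members are steps of two public data sets, computed anew.

Note to self, walk the reactant atom by atom. `C=[C:5](/[CH:9]=[N:8]/N)[CH2:6][CH3:2]` is a neutral hydrazone with no formal charges. N8 is double-bonded to C9 and also carries a terminal amino group; that nitrogen-nitrogen bond stays untouched in this step. C9 bears one hydrogen and is joined to C5. C5 is the branch point of the carbon skeleton: it holds a terminal methylene group through a double bond, and it holds an ethyl group. In that ethyl group C6 is the methylene carbon, bonded to C5, and C2 is the methyl carbon, bearing H2 and two other hydrogens. The hydrogen on the move therefore sits on the methyl end of the ethyl group in the reactant and on the imine nitrogen in the product. At the saddle point the reacting atoms form a ring of six atoms, running H2, C2, C6, C5, C9, N8 and back to H2.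

One molecule goes in and two come out, and the five carbons divide into two and three. C2 gives up H2, C6 gives up C5, and C6-C2 rises to a double bond: that is ethene, `[CH2:2]=[CH2:6]`. The other product is `C=[C:5]=[CH:9][NH:8]N`. There C5-C9 rises to a double bond and C9-N8 drops to a single bond. C5 is now the middle carbon of an allene, and N8 bears the former H2, the amino group and C9.

Electronic energies in the gas phase, barriers from the minimum at the reactant end of the path; both levels on geometries from B3LYP-D3(BJ)/def2-SVP. The barrier of this step: 75.8 kcal/mol at B3LYP/def2-SVP; 74.9 kcal/mol at B3LYP-D3(BJ)/def2-SVP; the move, -0.9 kcal/mol. In its class, 41 steps computed alike, the same change comes to -0.8 kcal/mol in the median and to between -1.3 kcal/mol and -0.3 kcal/mol in eight of ten: this step lies inside that span. What to allow for on a next step of this class computed alike: 0.5 kcal/mol around the barrier at B3LYP/def2-SVP with the class's median added, as in eight of ten or more of these steps. On this step itself 75.8 kcal/mol with the median added gives 75.0 kcal/mol, 0.1 kcal/mol from the 74.9 kcal/mol at B3LYP-D3(BJ)/def2-SVP: within that allowance; with nothing added the two barriers lie 0.9 kcal/mol apart; this step is itself among the 41 steps counted.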